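I start with the bonds to make and break in `CC(C)(C1CCC1)[C:1]#[CH:7].Cl[B:4](Cl)[Cl:2]>>CC(C)(C1CCC1)/[C:1](=[CH:7]/[Cl:2])[B:4](Cl)Cl`: C1-B4 forms, C7-Cl2 forms, B4-Cl2 breaks. C1-C7 is a triple bond on the left and a double bond on the right. As drawn, from left to right, this step is a haloboration of an alkyne, boron and the halogen adding to one side over four centres. Partner A is `[CH:7]#[C:1]C(C)(C)C1CCC1`, which bears C1 and C7, and partner B is `Cl[B:4](Cl)[Cl:2]`, which bears Cl2 and B4. C1 carries a carbon with two methyl groups. That carbon also holds a ring of four carbons. C7 carries one hydrogen. Boron holds three chlorines, and Cl2 moves from B4 to C7.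

What do I need to settle? Which of the two new bonds comes on sooner? Does Cl2 leave boron while it reaches C7, or in a separate stage?

I go to the saddle point. The optimised structure has lengths of 1.69 Å for C1-B4 and 2.42 Å for C7-Cl2 and 1.94 Å for B4-Cl2 at the transition state. For scale, I set beside them C1-B4 measuring 1.57 Å and C7-Cl2 measuring 1.75 Å at the product end of the path, and B4-Cl2 measuring 1.75 Å at the reactant end of the path.

How far has each bond come? Bond orders are Wiberg bond orders in the IAO basis and charges are IAO charges, at B3LYP-D3(BJ)/def2-SVP. C1-B4 stands at 70% of its change in bond order at the transition state, and C7-Cl2 stands at 25% of its change in bond order. For the breaking bond, B4-Cl2 stands at 35% of its change in bond order. The three forming and breaking bonds have made 43% of their change in bond order on average, and the saddle point is central.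

Now the sequence. Along the path C1-B4 changes before C7-Cl2, and along the path C7-Cl2 and B4-Cl2 change together. Along the path the bonds change in one stage.

Which partner gives electrons? I check the two atoms of the new carbon-chlorine bond. On C7 I find a charge of -0.26 e on C7 at the reactant end of the path, then a charge of 0.00 e on C7 at the transition state. On Cl2 I find a charge of -0.04 e on Cl2 at the reactant end of the path, then a charge of -0.15 e on Cl2 at the transition state.

I turn to energies. The setting, unless another is named: electronic energy, ωB97M-V/def2-TZVP//B3LYP-D3(BJ)/def2-SVP, the gas phase, with a barrier measured from the separated molecules. For the orbitals, the gap from the HOMO of partner B to the LUMO of partner A at B3LYP-D3(BJ)/def2-SVP, 9.8 eV, is larger than the gap from the HOMO of partner A to the LUMO of partner B at B3LYP-D3(BJ)/def2-SVP, 5.8 eV.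

What does it cost to bend each partner into shape? The electronic distortion energy of partner B at B3LYP-D3(BJ)/def2-SVP in the gas phase, 32.4 kcal/mol, is larger than that of partner A, 20.2 kcal/mol. Against that cost stands an electronic interaction energy of -39.8 kcal/mol between the two distorted partners at the transition state at B3LYP-D3(BJ)/def2-SVP in the gas phase.

How high is the climb? The calculation gives a barrier of 18.0 kcal/mol above the separated molecules, in electronic energy at ωB97M-V/def2-TZVP//B3LYP-D3(BJ)/def2-SVP in the gas phase.

And where does the step end? The computed end point is a -12.8 kcal/mol reaction energy between the separate, relaxed molecules of the two sides, in electronic energy at ωB97M-V/def2-TZVP//B3LYP-D3(BJ)/def2-SVP in the gas phase.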